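For the reaction `[H]/[N:4]=[C:9](\C)N.C[NH:8][CH2:3]C>>C/[N:8]=[CH:3]/C.C[CH:9](N)[NH2:4]`, how high is the barrier, and what does the transition state look like?

The forecaster could see the structures, the bonds that change, the level and the medium; it could see no number of the calculation. Partner A is `C[CH2:3][NH:8]C`, which bears C3, H3, H8 and N8, and partner B is `[H]/[N:4]=[C:9](\C)N`, which bears N4 and C9. H3 passes from C3 to C9 and H8 passes from N8 to N4: C9-H3 and N4-H8 form, H3-C3 and H8-N8 break, C3-N8 rises to a double bond and C9-N4 drops to a single bond. The reacting atoms form a ring of six atoms at the transition state.

The forecaster reasoned that H3 would arrive on C9 with hydride character and that H8 would arrive on N4 as a proton. The forecaster judged the amidine a poor electrophile, since the amino group on C9 would push electron density into the carbon-nitrogen double bond. It reasoned that the diamine product would lose the conjugation of the amidine, so the step should be uphill. The forecaster guessed the barrier from that uphill step and from what a cyclic double transfer between neutral closed-shell molecules should cost. Because the step should be uphill, the forecaster expected a transition state shifted toward the products. The forming bonds should be fairly short already and the breaking bonds should be stretched. The forecaster guessed a length for C9-H3 and another for N4-H8. The forecaster concluded that the transition state would be late.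

Now the computed structure. The calculation locates a saddle point with a single imaginary frequency of 1102i cm-1, and the path has a single stage.

Take H3 to begin with. The reactant end of the path has H3-C3 at 1.12 Å at the reactant end of the path, and the saddle point has H3-C3 at 1.31 Å at the transition state and C9-H3 at 1.48 Å. The forecast of 1.42 Å for C9-H3 was 0.06 Å too short, which counts as a hit.

At the other hydrogen, H8, the starting structure shows H8-N8 at 1.03 Å at the reactant end of the path, while the saddle point shows H8-N8 at 1.48 Å at the transition state and N4-H8 at 1.14 Å. The forecast of 1.22 Å for N4-H8 was 0.08 Å too long, which counts as a hit.

How far have the bonds come? Charges are IAO charges and bond orders are Wiberg bond orders in the IAO basis, at B3LYP-D3(BJ)/def2-SVP. The bond order of C9-H3 at the transition state, 0.37, is smaller than that of N4-H8, 0.63, and the bond order of H3-C3 at the transition state, 0.54, is larger than that of H8-N8, 0.28. The two bonds between heavy atoms carry C3-N8 with a bond order of 1.35 at the transition state and C9-N4 with a bond order of 1.27. C9-H3 stands at 40% of its change in bond order, and H3-C3 stands at 42% of its change in bond order. N4-H8 stands at 69% of its change in bond order, and H8-N8 stands at 70% of its change in bond order. On average the four forming and breaking bonds stand at 55% of their change in bond order. The blind forecast that the transition state would be late does not hold: the transition state is central.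

That leaves the energy. For what follows, the level is M06-2X/def2-TZVP//B3LYP-D3(BJ)/def2-SVP in the gas phase and the energies are given in electronic energy, unless something else is named; a barrier is counted from the separated molecules. Between the two sides of the equation lies a reaction energy in electronic energy between the separate, relaxed molecules of the two sides at M06-2X/def2-TZVP//B3LYP-D3(BJ)/def2-SVP in the gas phase that comes to 9.0 kcal/mol. On the frontier orbitals, the gap from the HOMO of partner A to the LUMO of partner B at B3LYP-D3(BJ)/def2-SVP, 6.8 eV, is smaller than the gap from the HOMO of partner B to the LUMO of partner A at B3LYP-D3(BJ)/def2-SVP, 7.8 eV. The cost of reaching the saddle-point shape is split between the partners: the electronic distortion energy of partner A at B3LYP-D3(BJ)/def2-SVP in the gas phase, 71.1 kcal/mol, is larger than that of partner B, 14.7 kcal/mol. The 71.1 kcal/mol of electronic energy to distort partner A, the 14.7 kcal/mol of electronic energy to distort partner B and the electronic interaction energy of -49.8 kcal/mol between them add up to the barrier of 36.0 kcal/mol in electronic energy above the separated molecules at B3LYP-D3(BJ)/def2-SVP in the gas phase. For the step itself, the answer to the question is a barrier in electronic energy above the separated molecules at M06-2X/def2-TZVP//B3LYP-D3(BJ)/def2-SVP in the gas phase that comes to 45.6 kcal/mol. The blind forecast of 36.0 kcal/mol for the barrier in electronic energy above the separated molecules at M06-2X/def2-TZVP//B3LYP-D3(BJ)/def2-SVP in the gas phase was 9.6 kcal/mol too low.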